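`CN(C)C(=O)[C@@:2](C)([O:5][C:3](C)=[O:4])[CH3:6]`

Which atoms make up the ring in which the bonds change? At the saddle point there are six, in this order around the ring: H6, C6, C2, O5, C3 and O4. The reaction as drawn is `CN(C)C(=O)[C@@:2](C)([O:5][C:3](C)=[O:4])[CH3:6]>>C[C:3]([OH:4])=[O:5].CN(C)C(=O)[C:2](C)=[CH2:6]`.

As drawn, from left to right, this step is an ester pyrolysis (syn elimination of an acid from a carboxylic or carbonic ester).

What is the starting molecule? It is an ester of acetic acid, `C[C:3](=[O:4])[O:5][C:2](C)([CH3:6])C(=O)N(C)C`. On the acid side, C3 bears a methyl group, the doubly bonded O4 and the singly bonded O5. O5 links C3 to C2.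

What sits at the reacting carbons? C2 bears O5, two methyl groups and the carbonyl carbon of a dimethylamide group, and it carries no hydrogen. One of the two methyl groups is C6, which carries H6 and two further hydrogens. The other methyl group and the dimethylamide group keep all their bonds as drawn.

Which bonds are lost, and which one is new? Two bonds break: H6-C6 and C2-O5. One bond forms: H6-O4. H6 thus passes from a carbon to the oxygen that was the carbonyl oxygen of the ester, and the one molecule becomes two.

What is new in those two products? In `[CH2:6]=[C:2](C)C(=O)N(C)C`, C6-C2 rises to a double bond: C6 is now a methylene end, and C2 bears this double bond, the remaining methyl group and the dimethylamide group. In `C[C:3](=[O:5])[OH:4]`, which is acetic acid, O5-C3 rises to a double bond, C3-O4 drops to a single bond, and O4 now bears the former H6.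

B3LYP-D3(BJ)/def2-SVP, gas phase, for energies, geometries and harmonic frequencies alike; in this class one molecule passes through the saddle point, and both barriers count from the reactant at its lowest located minimum.

The energy that vibrations keep at absolute zero, the zero-point energy, differs between starting point and saddle point: that difference is added.

A correction of -4.1 kcal/mol leads from 40.8 kcal/mol in electronic energy to 36.7 kcal/mol with zero-point energy.

Over 208 counted reactions of the class: a median of -4.7 kcal/mol, -5.1 kcal/mol to -4.2 kcal/mol for four in five.

For a further reaction of the class: its electronic barrier less 4.7 kcal/mol, margin 0.5 kcal/mol: enough in at least four of five counted reactions.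

Here: 36.1 kcal/mol with the median correction, 36.7 kcal/mol by the calculation: 0.6 kcal/mol apart, outside the margin.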